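In `Cl[c:1]1o[cH:3][cH:2][cH:4]1` the chlorine sits on C1, next to the ring oxygen, while C3, on the other side of that oxygen, carries a hydrogen; C4 and C2 complete the ring. In `Fc1cccc([CH:6]=[O:9])c1` the aldehyde carbon C6 bears the fluorinated benzene ring and is double-bonded to O9. The reaction as drawn is `Cl[c:1]1o[cH:3][cH:2][cH:4]1.Fc1cccc([CH:6]=[O:9])c1>>Fc1cccc([C@@H:6]2[C@@:1]3(Cl)O[C@H:3]([CH:2]=[CH:4]3)[O:9]2)c1`. Two bonds form, C1-C6 and C3-O9. C6-O9 drops to a single bond, C1-C4 and C2-C3 each drop to a single bond, and C4-C2 rises to a double bond. The step drawn here, read from left to right, is a hetero-Diels-Alder reaction of a diene with a heterodienophile. The transition state has the endo shape, with the reacting atoms in a ring of six atoms.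

The forecaster reasoned that the furan ring must surrender part of its stabilisation as C1 and C3 pyramidalize. It reasoned that the carbonyl group should be a poor partner, with a strong pi bond and an oxygen end ill suited to C3. The fluorinated aryl group and the chlorine were expected to help only slightly. For the reaction energy, the forecaster reasoned that exchanging two pi bonds for two sigma bonds should pay only modestly, and that the lost ring stabilisation and the bridged framework should largely cancel this gain. It expected the adduct to end below the separated molecules.

The setting, unless another is named: electronic energy, ωB97M-V/def2-TZVP//B3LYP-D3(BJ)/def2-SVP, the gas phase, with a barrier measured from the separated molecules. The calculation finds a 23.0 kcal/mol barrier above the separated molecules, in electronic energy at ωB97M-V/def2-TZVP//B3LYP-D3(BJ)/def2-SVP in the gas phase. For this barrier, the blind forecast of 28.0 kcal/mol for the barrier in electronic energy above the separated molecules at ωB97M-V/def2-TZVP//B3LYP-D3(BJ)/def2-SVP in the gas phase was 5.0 kcal/mol too high. The first correction gives a 24.2 kcal/mol barrier above the separated molecules, in electronic energy with zero-point energy at ωB97M-V/def2-TZVP//B3LYP-D3(BJ)/def2-SVP in the gas phase. The step to enthalpy leaves a 23.5 kcal/mol barrier above the separated molecules, in enthalpy at ωB97M-V/def2-TZVP//B3LYP-D3(BJ)/def2-SVP in the gas phase.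

The free energy of activation is the difference in free energy between the transition state and the starting molecules, the quantity that enters the rate constant of the step. The harmonic treatment yields a 37.7 kcal/mol barrier above the separated molecules, in free energy (harmonic, 1 atm) at ωB97M-V/def2-TZVP//B3LYP-D3(BJ)/def2-SVP in the gas phase. Treating the low modes after Grimme yields a 38.6 kcal/mol barrier above the separated molecules, in free energy (low modes after Grimme, 1 atm) at ωB97M-V/def2-TZVP//B3LYP-D3(BJ)/def2-SVP in the gas phase. A change of standard state gives a 35.8 kcal/mol barrier above the separated molecules, in free energy (harmonic, 1 M) at ωB97M-V/def2-TZVP//B3LYP-D3(BJ)/def2-SVP in the gas phase and, with the low modes treated as well, a 36.7 kcal/mol barrier above the separated molecules, in free energy (low modes after Grimme, 1 M) at ωB97M-V/def2-TZVP//B3LYP-D3(BJ)/def2-SVP in the gas phase.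

The count can also start from the complex that the two partners form. From that zero the calculation has a 28.1 kcal/mol barrier above the complex of the two partners, in electronic energy at ωB97M-V/def2-TZVP//B3LYP-D3(BJ)/def2-SVP in the gas phase. The matching free-energy figure is a 30.8 kcal/mol barrier above the complex of the two partners, in free energy (low modes after Grimme, 1 M) at ωB97M-V/def2-TZVP//B3LYP-D3(BJ)/def2-SVP in the gas phase. The gap between the two zeros can also be stated for the method of the geometries. Counted from the complex of the two partners the barrier in electronic energy at B3LYP-D3(BJ)/def2-SVP in the gas phase is 7.2 kcal/mol higher than counted from the separated molecules. The depth of the complex is no sharp number here: in a double-zeta basis close partners borrow each other's basis functions, and that lowers both the complex and the transition state by a few kcal/mol against the separated molecules.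

The step ends with a reaction energy of 0.7 kcal/mol between the separate, relaxed molecules of the two sides, in electronic energy at ωB97M-V/def2-TZVP//B3LYP-D3(BJ)/def2-SVP in the gas phase. The blind forecast of -2.0 kcal/mol for the reaction energy in electronic energy between the separate, relaxed molecules of the two sides at ωB97M-V/def2-TZVP//B3LYP-D3(BJ)/def2-SVP in the gas phase was 2.7 kcal/mol too low. The path shows a reaction energy of 5.8 kcal/mol between the minima at the two ends of the path, in electronic energy at ωB97M-V/def2-TZVP//B3LYP-D3(BJ)/def2-SVP in the gas phase. The same path carries a reaction energy of 13.1 kcal/mol between the minima at the two ends of the path, in electronic energy at B3LYP-D3(BJ)/def2-SVP in the gas phase.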